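`N[C:9]1=[N:3][CH:7]=[CH:4]C1`

A: Begin with the four reacting atoms that make up the ring at the saddle point: C9, N3, C7 and C4. The reactant is `N[C:9]1=[N:3][CH:7]=[CH:4]C1`, a five-membered ring. C9 carries the amino group and is drawn with a double bond to N3.
B: And the product?
A: `N[C:9]12C[CH:4]1[CH:7]=[N:3]2`. A new bond, C9-C4, forms across the reactant ring. The product is bicyclic.
B: What do the drawn structures show for the other bonds?
A: C9-N3 drops to a single bond. C7-N3 rises to a double bond. C7-C4 drops to a single bond. The imine moves from one side of N3 to the other while the carbon-carbon double bond is used up.
B: One bond forms and none breaks, then. The product as drawn holds a three-membered carbon ring of C9, C4 and the methylene carbon, joined along C9-C4 to a four-membered ring that contains N3 and C7.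
A: Yes. Now the questions. How high is the saddle point above the reactant minimum? How does that number move when the energy is taken at other levels?
B: Conventions come ahead of any number. Where do the geometries come from, and what is the zero?
A: Here barriers are counted from the minimum at the reactant end of the path; unless something else is named they are given in electronic energy, in the gas phase, at B3LYP-D3(BJ)/def2-SVP. The saddle point and the minima on both sides were optimised there, and every other level is a single point on those structures.
B: Then the barriers, one level after another.
A: In the calculation, on the geometries optimised at B3LYP-D3(BJ)/def2-SVP, the saddle point's and those of the minima on both sides, the barrier in electronic energy above the minimum at the reactant end of the path in the gas phase comes to 67.6 kcal/mol at B3LYP-D3(BJ)/def2-SVP, 67.1 kcal/mol at B3LYP/def2-SVP, 64.7 kcal/mol at M06-2X/def2-TZVP and 65.0 kcal/mol at ωB97M-V/def2-TZVP.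
B: The reaction energies deserve a turn of their own. What does the geometry's own level give?
A: For the step it finds a reaction energy in electronic energy between the minima at the two ends of the path at B3LYP-D3(BJ)/def2-SVP in the gas phase that comes to 61.1 kcal/mol.
B: And the remaining levels?
A: The same functional taken alone yields a reaction energy in electronic energy between the minima at the two ends of the path at B3LYP/def2-SVP//B3LYP-D3(BJ)/def2-SVP in the gas phase that comes to 60.6 kcal/mol. Next comes a reaction energy in electronic energy between the minima at the two ends of the path at M06-2X/def2-TZVP//B3LYP-D3(BJ)/def2-SVP in the gas phase that comes to 56.1 kcal/mol. The final entry is a reaction energy in electronic energy between the minima at the two ends of the path at ωB97M-V/def2-TZVP//B3LYP-D3(BJ)/def2-SVP in the gas phase that comes to 56.8 kcal/mol.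
B: Back to the barrier. What is the part of the dispersion term?
A: At B3LYP-D3(BJ)/def2-SVP, in electronic energy, the D3(BJ) dispersion term moves the barrier, counted from the minimum at the reactant end of the path, by 0.5 kcal/mol, which counts as about the same.
B: And the shifts against the geometry's own level, in the same order?
A: Going from B3LYP-D3(BJ)/def2-SVP to M06-2X/def2-TZVP//B3LYP-D3(BJ)/def2-SVP, in electronic energy in the gas phase, lowers the barrier, counted from the minimum at the reactant end of the path, by 2.9 kcal/mol.
B: And the other one?
A: Going from B3LYP-D3(BJ)/def2-SVP to ωB97M-V/def2-TZVP//B3LYP-D3(BJ)/def2-SVP, in electronic energy in the gas phase, lowers the barrier, counted from the minimum at the reactant end of the path, by 2.5 kcal/mol.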